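A: Start with `C=[C:3]=[CH:4][NH:5]/[N:1]=[CH:7]\N`. C3 is the central carbon of an allene, joined to a terminal methylene and to C4. C4 carries one hydrogen and is bonded to N5, which bears a hydrogen and is bonded to N1. N1 is doubly bonded to C7, and C7 carries an amino group and a hydrogen.

B: And the two ends of that chain, C3 and C7, are unconnected as drawn. What closes?

A: C7-C3 forms. The ring atoms are then C3, C4, N5, N1 and C7, so the product `C=[C:3]1[CH-:4][NH+:5]=[N:1][C@H:7]1N` holds a five-membered ring. The methylene stays outside the ring on C3, the amino group stays on C7.

B: What happens to the multiple bonds in the drawing?

A: C4-C3 drops to a single bond, and C7-N1 drops to a single bond. N5-N1 rises to a double bond. The product is drawn with a negative formal charge on C4 and a positive one on N5.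

B: One new bond, three bonds reordered, charges separated in the drawing. How high is the saddle point, and does the answer depend on the level named with it?

A: A convention comes before any energy: unless something else is named, an energy here is an electronic energy at B3LYP-D3(BJ)/def2-SVP in the gas phase, and a barrier is counted from the minimum at the reactant end of the path. The saddle point and both minima were optimised there, and every other level is a single point on those structures.

B: Then the geometry's own level to begin with.

A: For the ring closure the calculation finds a barrier in electronic energy above the minimum at the reactant end of the path at B3LYP-D3(BJ)/def2-SVP in the gas phase that comes to 46.9 kcal/mol. Across the step it gives a reaction energy in electronic energy between the minima at the two ends of the path at B3LYP-D3(BJ)/def2-SVP in the gas phase that comes to -5.2 kcal/mol.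

B: What remains once the dispersion term is left out?

A: Then the result is a barrier in electronic energy above the minimum at the reactant end of the path at B3LYP/def2-SVP//B3LYP-D3(BJ)/def2-SVP in the gas phase that comes to 47.3 kcal/mol. As for the term itself, at B3LYP-D3(BJ)/def2-SVP, in electronic energy, the D3(BJ) dispersion term moves the barrier, counted from the minimum at the reactant end of the path, by 0.4 kcal/mol, which counts as about the same.

B: And the remaining level?

A: The single points there yield a barrier in electronic energy above the minimum at the reactant end of the path at M06-2X/def2-TZVP//B3LYP-D3(BJ)/def2-SVP in the gas phase that comes to 52.6 kcal/mol, along with a reaction energy in electronic energy between the minima at the two ends of the path at M06-2X/def2-TZVP//B3LYP-D3(BJ)/def2-SVP in the gas phase that comes to -1.9 kcal/mol. Against the geometry's own level, in electronic energy in the gas phase, the change from B3LYP-D3(BJ)/def2-SVP to M06-2X/def2-TZVP//B3LYP-D3(BJ)/def2-SVP raises the barrier, counted from the minimum at the reactant end of the path, by 5.7 kcal/mol.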